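Let us begin with what the forecaster could see, and what not. On the board stood the two molecules, the product, the list of bonds that change, and the question; no energy, no length, no charge from any calculation. We write the step out once: `N[O:3][CH3:9].N[C:2]#[N:5]>>N/[C:2](=[N:5]/[CH3:9])[O:3]N`. To fix the names, partner A is `[CH3:9][O:3]N`, which bears O3 and C9, and partner B is `[N:5]#[C:2]N`, which bears C2 and N5.

What can anyone read off these drawings? C9 is a methyl carbon bonded to O3, and O3 also carries an amino group. C2 is the carbon of a cyano group, triply bonded to N5, and it too carries an amino group. In the product the methyl carbon sits on N5, and O3 sits on C2. So C9-N5 forms, O3-C2 forms, and C9-O3 breaks. The four reacting atoms close a ring of four at the transition state, and nothing leaves.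

Now the reasoning from the structures alone. The forecaster reasoned that the attack of the oxygen on the cyano carbon should be the easy part of the exchange. It thought that the amino group on the oxygen would help that attack, while the amino group on the cyano carbon would hinder it somewhat. The forecaster argued that the methyl transfer would be the costly part, because a methyl group changing partners should want its two partners on opposite sides. In the forecaster's view the small ring would deny the methyl group that arrangement, and the shift should therefore set the barrier. From this it expected the oxygen-to-carbon contact to be short at the saddle point, while the methyl-to-nitrogen contact should still be long. The forecaster concluded that a geometry of that kind would look like neither end of the path, so the transition state should lie in the middle.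

We turn to the calculation, and we take the geometry before any energy. The optimised saddle point has a single imaginary frequency of 555i cm-1, and its ring has O3-C2 at 1.55 Å at the transition state. On this contact of oxygen and cyano carbon, the forecast of 1.70 Å for O3-C2 came out 0.15 Å too long, which counts as a hit. At the far side of the path we find O3-C2 at 1.37 Å at the product end of the path.

Next the methyl group and its new partner. The same structure shows C9-N5 at 2.32 Å at the transition state. The forecast of 2.10 Å for C9-N5 came out 0.22 Å too short. The bond that the methyl group gives up stands with C9-O3 at 1.98 Å, against C9-O3 at 1.42 Å at the reactant end of the path.

How far have the bonds come at this point? A word on the terms is due here: by bond order is meant the Wiberg bond order in the IAO basis, by charge the IAO charge, at B3LYP-D3(BJ)/def2-SVP. For the methyl group and the nitrogen, C9-N5 has made 39% of its change in bond order at the transition state. For the oxygen and the cyano carbon, O3-C2 has made 67% of its change in bond order, and for the bond to be given up, C9-O3 has made 57% of its change in bond order. Over the ring, on average the three forming and breaking bonds stand at 54% of their change in bond order. As to where the saddle point lies on the path, the blind forecast that the transition state would be central holds: the transition state is central.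

Where does the charge go meanwhile? In the computed charges, partner A has given up 0.17 e of charge at the transition state. The nitrogen that receives the methyl group starts as N5 with a charge of -0.31 e at the reactant end of the path and stands at the saddle point as N5 with a charge of -0.47 e at the transition state.

That leaves the energies, and we settle the convention before we write one down: barriers are counted from the complex of the two partners; unless something else is named they are given in electronic energy, in the gas phase, at ωB97M-V/def2-TZVP//B3LYP-D3(BJ)/def2-SVP. Between the two ends of the path we have a reaction energy in electronic energy between the minima at the two ends of the path at ωB97M-V/def2-TZVP//B3LYP-D3(BJ)/def2-SVP in the gas phase that comes to -11.0 kcal/mol. The climb to the four-membered ring comes out as a 79.5 kcal/mol barrier in electronic energy above the complex of the two partners at ωB97M-V/def2-TZVP//B3LYP-D3(BJ)/def2-SVP in the gas phase. Against that height, the blind forecast of 52.0 kcal/mol for the barrier in electronic energy above the complex of the two partners at ωB97M-V/def2-TZVP//B3LYP-D3(BJ)/def2-SVP in the gas phase came out 27.5 kcal/mol too low.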